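Let us put the step on the board: `C1(c2c(/C(O1)=C/c1ccc(CO)n1C[C:6]#[CH:8])cc([nH]c2=O)C)=O.C1CCCCC1[N:5]=[N+:7]=[N-:2]>>C1(CCCCC1)[n:5]1[cH:8][c:6](Cn2c(CO)ccc2/C=C2/c3c(C(=O)O2)c([nH]c(c3)C)=O)[n:2][n:7]1`.

The forecaster judged the alkyne essentially unactivated at first sight. The forecaster was shown the drawings, the bonds that change, the method and what was asked, and no number. It reasoned that the methylene group should insulate the triple bond from the pyrrole ring and the conjugated lactone.

The reaction is a cycloaddition of an azide to a terminal alkyne that gives the 1,4-triazole.

Let us read the drawing slowly before we go on. C8 is the terminal alkyne carbon and bears the hydrogen, while C6 bears the methylene group that links the alkyne to the ring nitrogen. N5 bears the cyclohexyl ring, and N2 is the terminal nitrogen of the azide. C8-N5 forms and C6-N2 forms.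

What height should we write beside this step, if we follow the forecaster? The barrier should resemble that of a simple alkyl azide with a plain alkyne. The forecaster expected the cost to lie in bending the linear azide and the alkyne toward their transition-state shapes. It reasoned that the new bonds would repay this only in part. It thought that extra contact between the large substrate and the cyclohexyl ring would lower the value slightly.

And the two forming bonds? The forecaster expected a mild asymmetry between them at the saddle point. The forecaster reasoned that the terminal carbon C8 could approach closely even with the cyclohexyl ring on N5. It expected the substituted carbon C6 to lie farther from its partner. C8-N5 should then be the shorter forming bond and C6-N2 the longer one.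

Now we turn to the calculation.

OrbMol v2 (a neural network potential) provided both energies and geometries. The potential was trained to match ωB97M-V with def2-TZVPD. Geometries and energies both carry a correction from a small network taught on like steps at the potential's target DFT level.

The measure is gas-phase electronic energy, from the separate molecules.

How high is the climb? For this step we write down a 17.2 kcal/mol barrier. The blind forecast of 17.5 kcal/mol for the barrier proved 0.3 kcal/mol too high. The path was followed from one starting conformer.

Setting the two sides of the arrow against each other, we add a -82.4 kcal/mol reaction energy, between the isolated, relaxed molecules of the two sides.

Next come the bonds, and GFN2-xTB gave the Wiberg bond orders and the charges. At the saddle point we read a C8-N5 bond order of 0.26 in the transition state and a C6-N2 bond order of 0.25. The same structure has a C8-C6 bond order of 2.59, an N5-N7 bond order of 1.48 and an N7-N2 bond order of 2.08.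

For scale, we note the new ring in the product, with a C8-N5 length of 1.35 Å at the path's product end and a C6-N2 distance of 1.36 Å in the path's last minimum.

Now the two forming bonds at the transition state, one at a time. The computed structure has a C8-N5 distance of 2.13 Å in the transition state. The guess of 2.12 Å for C8-N5 turned out 0.01 Å too short. On the second forming bond, we find C6-N2 of length 2.17 Å at the transition state. The guess of 2.21 Å for C6-N2 turned out 0.04 Å too long.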